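I look at the alkene before anything else. `[CH2:7]=[C:3](C)c1cccnc1` has its double bond between C3 and C7. C3 carries a methyl group and a pyridine ring. C7 carries two hydrogens and nothing else, a bare methylene end. The other partner is `[CH:2]#[N+:5][S-:8]`, a chain of three heavy atoms. C2 sits at one end and bears one hydrogen. N5 sits in the middle with a formal plus charge. S8 sits at the other end with a formal minus charge. C2-N5 is drawn as a triple bond.

So each end of the three-atom partner must find one alkene carbon. That can happen in two ways. On the substituted carbon at carbon path, C2-C3 forms and S8-C7 forms. Written out with labels, that is `[CH:2]#[N+:5][S-:8].C[C:3](c1cccnc1)=[CH2:7]>>C[C@:3]1(c2cccnc2)[CH:2]=[N:5][S:8][CH2:7]1`. On the substituted carbon at sulfur path, C2-C7 forms and S8-C3 forms. Written out, that is `[CH:2]#[N+:5][S-:8].C[C:3](c1cccnc1)=[CH2:7]>>C[C@:3]1(c2cccnc2)[S:8][N:5]=[CH:2][CH2:7]1`. In the same step on each path, C2-N5 drops to a double bond and C3-C7 drops to a single bond. Each product is a five-membered ring with sulfur and nitrogen side by side. The carbon with the methyl group and the pyridine ring stands next to the ring carbon doubly bonded to nitrogen in `C[C@]1(c2cccnc2)C=NSC1`. It stands next to sulfur in `C[C@@]1(c2cccnc2)CC=NS1`.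

Before any number, I take up what a forecaster expected from these structures. The forecaster reasoned that the top filled orbital of the alkene would have its larger lobe on C7. The forecaster reasoned that C2 would carry the larger lobe of the accepting orbital of the three-atom partner. It reasoned that sulfur would dominate the donating orbital. The best pairing should therefore join C2 with C7 and put S8 on C3. The forecaster argued that a long sulfur bond would suit the substituted carbon C3 better than a short C2-C3 bond. The forecaster expected that the substituted carbon at sulfur path would have the lower barrier.

The level is ωB97M-V/def2-TZVP//B3LYP-D3(BJ)/def2-SVP in the gas phase and the energies are given in electronic energy, unless something else is named; a barrier is counted from the separated molecules. The blind forecast that the substituted carbon at sulfur path would have the lower barrier does not hold: the barrier in electronic energy above the separated molecules at ωB97M-V/def2-TZVP//B3LYP-D3(BJ)/def2-SVP in the gas phase on the substituted carbon at carbon path, 8.8 kcal/mol, and that on the substituted carbon at sulfur path, 9.2 kcal/mol, are about the same.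

I have two heights now. Next I go inside each transition state and follow the forming bonds. The bond orders are of Wiberg's kind, in the IAO basis, at B3LYP-D3(BJ)/def2-SVP. I take the substituted carbon at carbon path first. What has happened to its two new bonds at the saddle point? C2-C3 stands at 28% of its change in bond order at the transition state of the substituted carbon at carbon path, and S8-C7 stands at 29% of its change in bond order. I compare that pair directly. S8-C7 and C2-C3 are about equally far along at the transition state of the substituted carbon at carbon path. One number for the pair comes next. The two forming bonds have made 29% of their change in bond order on average at the transition state of the substituted carbon at carbon path. I also want the balance between the pair, and this path shows a synchronicity of 0.98 at the transition state of the substituted carbon at carbon path.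

Now I turn to the substituted carbon at sulfur path and ask the same thing. C2-C7 stands at 30% of its change in bond order at the transition state of the substituted carbon at sulfur path, and S8-C3 stands at 18% of its change in bond order. The two forming bonds have made 24% of their change in bond order on average. For the balance, this path shows a synchronicity of 0.75 at the transition state of the substituted carbon at sulfur path.

I go back to the barriers and set them side by side. The barrier in electronic energy above the separated molecules at ωB97M-V/def2-TZVP//B3LYP-D3(BJ)/def2-SVP in the gas phase of the substituted carbon at sulfur path and that of the substituted carbon at carbon path lie 0.4 kcal/mol apart, which counts as about the same. The substituted carbon at carbon path and the substituted carbon at sulfur path lie too close to name a winner.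

What do the two saddle points share, and what separates them? Position along the path is my opening question. The transition state is early in both paths. Next I compare how much bond change each has made. The mean share of their change in bond order that the two forming bonds have made at the transition state of the substituted carbon at carbon path, 29%, and that at the transition state of the substituted carbon at sulfur path, 24%, are about the same. Then the balance between the forming bonds. The synchronicity at the transition state of the substituted carbon at sulfur path, 0.75, is smaller than that at the transition state of the substituted carbon at carbon path, 0.98. I move on to the products, the two five-membered rings from the start. The reaction energy in electronic energy between the separate, relaxed molecules of the two sides at ωB97M-V/def2-TZVP//B3LYP-D3(BJ)/def2-SVP in the gas phase on the substituted carbon at carbon path, -50.2 kcal/mol, and that on the substituted carbon at sulfur path, -50.7 kcal/mol, are about the same. One further pair of barriers is left for me to read. The barrier in electronic energy above the separated molecules at B3LYP-D3(BJ)/def2-SVP in the gas phase on the substituted carbon at sulfur path, 2.9 kcal/mol, is lower than that on the substituted carbon at carbon path, 4.6 kcal/mol.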